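Take one molecule and give it two ways to move a single hydrogen. Here is the starting structure, shared by both paths: `c1ccc([C:7](=[CH2:10])/[CH:9]=[CH:4]\[CH:6]=[CH:11]/[CH3:2])nc1`. Read along the chain with me. A pyridine ring sits on C7, and C7 carries the methylene end C10. From C7 the chain runs through C9, C4, C6 and C11 to the methyl carbon C2. You are looking at three double bonds in a row, C10 to C7, C9 to C4 and C6 to C11, and H2 is one of the three hydrogens on C2.

What differs between the paths? The carbon that takes H2. Put your finger on C2 and count along the chain. Five carbons bring you to C9, and that is the one-five hydrogen shift: `C=C(c1ccccn1)/[CH:9]=[CH:4]\[CH:6]=[CH:11]/[CH3:2]>>C=C(c1ccccn1)[CH2:9]/[CH:4]=[CH:6]\[CH:11]=[CH2:2]`. Here H2-C2 breaks and H2-C9 forms. C2-C11 rises to a double bond, and so does C6-C4, while C11-C6 and C4-C9 each drop to a single bond. The alkene that carries the pyridine ring is left as drawn, and you arrive at `C=C/C=C\CC(=C)c1ccccn1`.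

Count on to seven carbons and you reach C10, and that is the one-seven hydrogen shift: `c1ccc([C:7](=[CH2:10])/[CH:9]=[CH:4]\[CH:6]=[CH:11]/[CH3:2])nc1>>c1ccc(/[C:7]([CH3:10])=[CH:9]/[CH:4]=[CH:6]\[CH:11]=[CH2:2])nc1`. Again H2-C2 breaks, but now H2-C10 forms. C2-C11 and C6-C4 rise to double bonds, and C11-C6 and C4-C9 drop to single bonds, as before. The change now runs on through two bonds: C9-C7 rises to a double bond and C7-C10 drops to a single bond. C10 ends up as a methyl group on C7, and the product is `C=C/C=C\C=C(/C)c1ccccn1`.

So you have one reactant, one hydrogen and two destinations. Three questions are open. How far has the transfer come at each transition state? What charge does the receiving carbon carry there? And how high is each barrier?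

Two terms first: by bond order is meant the Wiberg bond order in the IAO basis, by charge the IAO charge, at B3LYP-D3(BJ)/def2-SVP. Now walk the one-five path up to its saddle point. Has the old bond to H2 gone further than the new one has come? At the transition state of the one-five hydrogen shift to Z-alkene path, H2-C2 and H2-C9 are about equally far along. Ask the same of the one-seven path, with C10 as the receiving carbon. At the transition state of the one-seven hydrogen shift to EZ-alkenes path, H2-C2 and H2-C10 are about equally far along. And where does each saddle point stand along its own path? The transition state is central in both paths. Lay the two saddle points side by side and you find that the two paths are about the same in the mean share of their change in bond order that the two forming and breaking bonds have made, the charge on H2, the charge on C2 and the synchronicity, all at the transition state.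

Now turn to what differs. C9 lies inside the chain, whereas C10 is its methylene end. What charge has the receiving carbon taken on at the saddle point? The one-five path shows -0.20 e on C9 at the transition state of the one-five hydrogen shift to Z-alkene path, and the one-seven path shows -0.32 e on C10 at the transition state of the one-seven hydrogen shift to EZ-alkenes path.

That leaves the heights, and you need the convention for them: energies are given in electronic energy at ωB97M-V/def2-TZVP//B3LYP-D3(BJ)/def2-SVP in the gas phase and a barrier is counted from the reactant at its lowest located minimum, unless something else is named. With that in hand, here is the comparison of the two paths. Going from the one-five hydrogen shift to Z-alkene path to the one-seven hydrogen shift to EZ-alkenes path lowers the barrier in electronic energy above the reactant at its lowest located minimum at ωB97M-V/def2-TZVP//B3LYP-D3(BJ)/def2-SVP in the gas phase by 14.8 kcal/mol, from 39.5 kcal/mol to 24.7 kcal/mol. Which path comes out ahead? Of the two, the one-seven hydrogen shift to EZ-alkenes path is favoured over the one-five hydrogen shift to Z-alkene path, of the paths computed.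

Where do the two paths end up, relative to the reactant you started from? Look back at the two products, and then at the energies: the reaction energy in electronic energy between the reactant and the product, each at its lowest located minimum at ωB97M-V/def2-TZVP//B3LYP-D3(BJ)/def2-SVP in the gas phase on the one-five hydrogen shift to Z-alkene path, 0.5 kcal/mol, is higher than that on the one-seven hydrogen shift to EZ-alkenes path, -4.2 kcal/mol. Finally, lay this pair of barriers beside the pair you already have: the barrier in electronic energy above the reactant at its lowest located minimum at B3LYP-D3(BJ)/def2-SVP in the gas phase on the one-seven hydrogen shift to EZ-alkenes path, 17.2 kcal/mol, is lower than that on the one-five hydrogen shift to Z-alkene path, 36.8 kcal/mol.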